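In `COC(OC)[C:6]#[N+:1][S-:4].C[C:8]#[C:9]C=O>>COC(OC)[c:6]1[n:1][s:4][c:8](C)[c:9]1C=O`, which bonds have to be made and which broken, and between which labelled atoms?

As drawn, from left to right, this step is a 1,3-dipolar cycloaddition of a nitrile sulfide to an alkyne.

Two bonds are new on the product side: C6-C9 forms, and S4-C8 forms. Which bonds are gone? None of the drawn connections breaks. C6-N1 is drawn as a triple bond on the left and as a ring bond on the right, and C9-C8 is drawn the same way.

What are the two molecules on the left? The first is the nitrile sulfide, a chain of C6, N1 and S4, with a formal positive charge on N1 and a formal negative charge on S4. The second is an aldehyde whose carbon chain holds the triple bond between C8 and C9.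

What stands on the right? There is one molecule, an isothiazole, whose five-membered ring runs through C6, N1, S4, C8 and C9. Its formal charges are gone.

What sits at the reacting atoms? C6 carries a carbon that bears two methoxy groups and one hydrogen. C8 carries a methyl group, and C9 carries the formyl group.

Each reaction energy is taken between the separate, relaxed molecules of the two sides; one set of geometries, optimised at B3LYP-D3(BJ)/def2-SVP, serves both levels; all energies are electronic energies in the gas phase. The reaction energy of this step is -88.3 kcal/mol at B3LYP-D3(BJ)/def2-SVP, -84.4 kcal/mol at B3LYP-D3(BJ)/def2-TZVP; that is a shift of +3.9 kcal/mol. In this class, with 396 steps counted, the median shift is +3.0 kcal/mol, with eight of ten between +1.8 kcal/mol and +4.3 kcal/mol; among those counted, this step lies inside that span. For a further step in this class, add 3.0 kcal/mol to its reaction energy at B3LYP-D3(BJ)/def2-SVP to estimate the one at B3LYP-D3(BJ)/def2-TZVP, allowing 1.3 kcal/mol, that span's farthest reach from its median; what the margin covers is the shift's spread among the counted steps, not the error of either level. Worked on this step, -88.3 kcal/mol plus 3.0 kcal/mol makes -85.3 kcal/mol, against -84.4 kcal/mol at B3LYP-D3(BJ)/def2-TZVP, 0.9 kcal/mol away, inside the margin.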